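`CC(=O)[N:8]=[C:1]=O.[CH4:4]`

Notes to self on methane plus acetyl isocyanate, two ways to add. Reactants as drawn: `[CH4:4]` and `CC(=O)N=[C:1]=[O:3]`. C1 is the middle carbon of the isocyanate group, double-bonded to O3 on one side and to the nitrogen on the other; that nitrogen, N8 in the labelling of channel 2 (`CC(=O)[N:8]=[C:1]=O`), also carries the acetyl group. C4 is the methane carbon and H4 one of its hydrogens, with nothing but hydrogens around C4.

The fork. In both channels C4-C1 forms and C4-H4 breaks. In channel 1 O3-H4 forms and C1-O3 drops to a single bond, giving `CC(=O)/N=[C:1](/[OH:3])[CH3:4]`. In channel 2 N8-H4 forms and N8-C1 drops to a single bond, giving `CC(=O)[NH:8][C:1](=O)[CH3:4]`. In each case the reacting atoms make a ring of four atoms at the transition state. The only choice is which heteroatom takes H4.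

What a blind forecaster made of this, from structures alone. The forecaster reasoned that the product with two carbonyl groups should be the more stable tautomer. It expected part of that stability to be felt at the transition state. The forecaster argued that the carbon-oxygen double bond kept in channel 2 would be the stronger one to keep. It thought the nitrogen lone pair would be better oriented to receive the hydrogen than the lone pairs on oxygen. The forecaster also reasoned that the acetyl group would pull electron density from the nitrogen, and that this should trim the advantage. The forecaster expected that channel 2 would have the lower barrier, with a gap it guessed to be moderate.

Now the geometries. The four-membered ring of channel 1 has C4-C1 at 1.88 Å and O3-H4 at 1.34 Å and C4-H4 at 1.33 Å at the transition state of channel 1. The other ring has C4-C1 at 1.95 Å and N8-H4 at 1.37 Å and C4-H4 at 1.34 Å at the transition state of channel 2. For how far the bonds have changed, bond orders are Wiberg bond orders in the IAO basis, at B3LYP-D3(BJ)/def2-SVP on the data set's geometries. On the bond to the heteroatom: O3-H4 stands at 31% of its change in bond order at the transition state of channel 1, and N8-H4 stands at 38% of its change in bond order at the transition state of channel 2. Within each ring, C4-H4 is further along than O3-H4 at the transition state of channel 1, and C4-H4 is further along than N8-H4 at the transition state of channel 2. As for position, the transition state is central in both channels. What the two share: the two channels are about the same in the C4-H4 distance, the share of its change in bond order that C4-C1 has made and the share of its change in bond order that C4-H4 has made, all at the transition state.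

Energies next, with the convention: barriers are counted from the separate reactants, each as the data set optimised it on its own; unless something else is named they are given in electronic energy, in the gas phase, at B3LYP-D3/TZVP. The energies are the RGD1 data set's own, at B3LYP-D3/TZVP; the set assigned each saddle point to its reaction with a trained classifier and reports no path followed from any of them at a DFT level; bond orders and charges are ours, at B3LYP-D3(BJ)/def2-SVP on the data set's geometries. On the two products, the calculation gives that the reaction energy in electronic energy at B3LYP-D3/TZVP in the gas phase (between the molecules of the two sides, each as the data set optimised it on its own) on channel 1, 6.1 kcal/mol, is higher than that on channel 2, -14.9 kcal/mol. On the two barriers: the blind forecast that channel 2 would have the lower barrier holds: the barrier in electronic energy at B3LYP-D3/TZVP in the gas phase (above the separate reactants, each as the data set optimised it on its own) on channel 1, 80.5 kcal/mol, is higher than that on channel 2, 71.6 kcal/mol. The calculation gives the difference directly: the barrier in electronic energy at B3LYP-D3/TZVP in the gas phase (above the separate reactants, each as the data set optimised it on its own) of channel 2 lies 8.9 kcal/mol below that of channel 1. On the size of that gap: the blind forecast of 6.0 kcal/mol for the gap by which channel 2 would lie below the other, both barriers taken in electronic energy at B3LYP-D3/TZVP in the gas phase (above the separate reactants, each as the data set optimised it on its own), came out 2.9 kcal/mol too small. The verdict of the calculation is that channel 2 is favoured over channel 1, of the channels that the data set holds from this reactant.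

And the length of the new carbon-carbon bond at the transition state? In this pair the lower barrier in electronic energy at B3LYP-D3/TZVP in the gas phase goes with the longer C4-C1 distance at the transition state.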